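Study notes, one step: `F[C:1]1=[CH:13][CH2:4][CH2:6][CH:12]=[CH:5]1.[CH2:7]=[CH2:8]>>F[c:1]1[cH:13][cH:4][cH:6][cH:12][cH:5]1.[CH3:7][CH3:8]`.

The step drawn here, read from left to right, is a transfer of two hydrogens from a dihydroarene to an alkene, drawn as one step.

The fluorine sits on C1, a ring carbon with a double bond to C13 and a single bond to C5, and C5 carries the other ring double bond, to C12. C13 is the neighbour of C4, C12 is the neighbour of C6, and C4 and C6 are adjacent methylene carbons, each with two hydrogens, H4 on C4 and H6 on C6 being the ones that move. Left side: this fluorinated cyclohexadiene and ethene, whose C7 and C8 are methylene ends with no substituent. Right side: fluorobenzene and ethane. H4-C7 and H6-C8 are the new bonds; H4-C4 and C6-H6 are lost. C7-C8 drops to a single bond. C4-C6 gains double-bond character, as do C4-C13, C6-C12 and C5-C1.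

One set of geometries, optimised at B3LYP-D3(BJ)/def2-SVP, serves both levels; the energies are electronic, in the gas phase; a reaction energy is the difference between the separate, relaxed molecules of the two sides.

At M06-2X/def2-TZVP this step's reaction energy is -41.3 kcal/mol; at ωB97M-V/def2-TZVP it is -40.4 kcal/mol, a shift of +0.9 kcal/mol.

Within the class, over 42 counted steps, the median shift is +0.6 kcal/mol and eight of ten fall between +0.4 kcal/mol and +0.8 kcal/mol; among those counted, this step lies over that span.

Given a further step of the class, the class's rule gives its reaction energy at ωB97M-V/def2-TZVP as the one at M06-2X/def2-TZVP plus 0.6 kcal/mol, with a margin of 0.2 kcal/mol, as far as that span reaches from the median; the margin tells how well the one level can stand in for the other in this class, not how accurate either is.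

This step by the rule: -41.3 kcal/mol plus 0.6 kcal/mol comes to -40.7 kcal/mol, where ωB97M-V/def2-TZVP gives -40.4 kcal/mol; 0.3 kcal/mol apart, outside the margin.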